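`ClC(Cl)(Cl)[C:9]([O:2][C@H:6](c1cccnc1)[CH:4]=[CH2:5])=[NH:3]`

A: Six atoms make up the ring in which the bonds change: O2, C9, N3, C5, C4 and C6. Here is the reaction as drawn: `ClC(Cl)(Cl)[C:9]([O:2][C@H:6](c1cccnc1)[CH:4]=[CH2:5])=[NH:3]>>ClC(Cl)(Cl)[C:9](=[O:2])[NH:3][CH2:5]/[CH:4]=[CH:6]/c1cccnc1`.

B: What holds those atoms together in the reactant?

A: C9 carries the trichloromethyl group and is bonded to O2 by a single bond and to N3 by a double bond. O2 is bonded to C6, which carries the pyridine ring and joins C4. C4 and C5 share a double bond, and C5 is the terminal methylene end. N3 and C5 share no bond in the reactant.

B: And in the product?

A: N3-C5 forms and O2-C6 breaks. C9-O2 rises to a double bond and N3-C9 drops to a single bond. C6-C4 rises to a double bond and C4-C5 drops to a single bond.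

B: Give that step its name.

A: As drawn, from left to right, this step is a [3,3]-sigmatropic rearrangement of an allylic imidate to an amide (the Overman type).

B: How do we count along the path?

A: Energies are given in electronic energy at B3LYP-D3(BJ)/def2-SVP in the gas phase, unless something else is named, and a barrier is counted from the minimum at the reactant end of the path. The bond orders are of Wiberg's kind, in the IAO basis and the charges are IAO charges.

B: Then take N3-C5 and O2-C6 along that path, and look at them in the stretch where they change.

A: In the calculation, 2% into the stretch of the path in which the bonds change, the electronic energy at B3LYP-D3(BJ)/def2-SVP in the gas phase stands at 15.1 kcal/mol above the minimum at the reactant end of the path; N3-C5 is 2.74 Å long (bond order 0.02), O2-C6 is 1.51 Å long (0.81).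

B: Where does the transition state lie?

A: The transition state lies at 41% of the stretch of the path in which the bonds change. At the saddle point the six ring atoms lie roughly as in the chair form of cyclohexane. The path runs in one stage.

B: What lengths do N3-C5 and O2-C6 have there?

A: 41% into the stretch of the path in which the bonds change, the electronic energy at B3LYP-D3(BJ)/def2-SVP in the gas phase stands at 25.5 kcal/mol above the minimum at the reactant end of the path; N3-C5 is 2.38 Å long (bond order 0.21), O2-C6 is 2.01 Å long (0.34). The climb to that saddle point comes out as a barrier in electronic energy above the minimum at the reactant end of the path at B3LYP-D3(BJ)/def2-SVP in the gas phase that comes to 25.5 kcal/mol. Beside it stands a barrier in electronic energy above the minimum at the reactant end of the path at ωB97M-V/def2-TZVP//B3LYP-D3(BJ)/def2-SVP in the gas phase that comes to 32.3 kcal/mol.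

B: How far have the two bonds come at the transition state?

A: The two forming and breaking bonds have made 41% of their change in bond order at the transition state, on average: by that measure (under 40% early, over 60% late) it is central; where it lies on the way, in per cent of the stretch, is another measure.

B: Which of N3-C5 and O2-C6 has come further at the transition state?

A: At the transition state, N3-C5 is less advanced than O2-C6.

B: Do they change together or one after the other?

A: Along the path N3-C5 lags behind O2-C6.

B: At what points of the stretch does each reach the midpoint of its change?

A: O2-C6 reaches half of its change at 33% of the stretch of the path in which the bonds change. N3-C5 reaches half of its change at 63% of that stretch.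

B: Now N3 and C5, O2 and C6, on the product side of the transition state.

A: There, 49% into the stretch of the path in which the bonds change, the electronic energy at B3LYP-D3(BJ)/def2-SVP in the gas phase stands at 24.9 kcal/mol above the minimum at the reactant end of the path; N3-C5 is 2.27 Å long (bond order 0.30), O2-C6 is 2.10 Å long (0.25). The point at 49% of that stretch is not the path's end: its energy stands 49.4 kcal/mol above the minimum at the product end of the path. The step has a reaction energy in electronic energy between the minima at the two ends of the path at B3LYP-D3(BJ)/def2-SVP in the gas phase that comes to -24.5 kcal/mol.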